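`CC(C)[C:1]#[N+:3][O-:7].CO[C:8]#[C:2]C`

The bonds I have to make are C1-C2 and O7-C8, and the drawing to read them from is `CC(C)[C:1]#[N+:3][O-:7].CO[C:8]#[C:2]C>>CO[c:8]1[o:7][n:3][c:1](C(C)C)[c:2]1C`. As drawn, from left to right, this step is a 1,3-dipolar cycloaddition of a nitrile oxide to an alkyne. On the left stands the nitrile oxide: C1 carries an isopropyl group and a triple bond to N3, N3 carries the formal positive charge, and O7, bound to N3, carries the formal negative charge. Beside it is the alkyne: C8 and C2 share the triple bond, C8 bears a methoxy group through its oxygen, and C2 bears a methyl group. On the right stands one neutral molecule, an isoxazole, with a five-membered ring running O7, N3, C1, C2, C8 and back to O7. Both new bonds close that ring: C1-C2 joins the carbon of the nitrile oxide to the methyl-bearing alkyne carbon, and O7-C8 joins the oxygen of the nitrile oxide to the methoxy-bearing alkyne carbon. No bond is drawn as broken, and no atom leaves either molecule. C1-N3 and C2-C8, both triple on the left, are ring bonds on the right. In the product C8 carries two oxygens, O7 and the methoxy oxygen. The new bond C1-C2 links two carbons that each carry a carbon substituent. Reaction energies are differences between the separate, relaxed molecules of the two sides; the energies are electronic, in the gas phase; the two levels differ in how the energy is computed, not in the structures: the geometries are those of B3LYP-D3(BJ)/def2-SVP. At B3LYP-D3(BJ)/def2-SVP this step's reaction energy is -89.0 kcal/mol; at B3LYP-D3(BJ)/def2-TZVP it is -82.7 kcal/mol, a shift of +6.3 kcal/mol. Over 373 counted steps of this class, the shift has a median of +6.4 kcal/mol, eight of ten from +5.4 kcal/mol to +7.6 kcal/mol; this step is among those counted and lies inside that span. With a further step of this class in hand, add 6.4 kcal/mol to the value at B3LYP-D3(BJ)/def2-SVP, and the result estimates that step's reaction energy at B3LYP-D3(BJ)/def2-TZVP; 1.2 kcal/mol is the margin, that span's farthest reach from its median; it is the shift's spread that the margin measures: how near either level comes to the true value is another matter. This step by the rule: -89.0 kcal/mol plus 6.4 kcal/mol comes to -82.6 kcal/mol, against -82.7 kcal/mol at B3LYP-D3(BJ)/def2-TZVP, 0.1 kcal/mol away, inside the margin; if the 6.4 kcal/mol is left out, the gap comes to 6.3 kcal/mol.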